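I start with what is drawn. The diene `N#C[C:2]1=[CH:9][CH:5]=[CH:8]C1` is a five-membered ring, and its cyano group sits on C2, one end of the diene. The other end, C8, carries only hydrogen. The partner `[CH2:4]=[CH:6]C#N` has its cyano group on C6, and C4 is a plain methylene end. C2-C6 forms and C8-C4 forms. C9-C5 rises to a double bond, and C2-C9, C5-C8 and C4-C6 drop to single bonds. At the saddle point the reacting atoms make a ring of six atoms, in the endo shape. The product `N#C[C@H]1C[C@H]2C=C[C@]1(C#N)C2` has the two cyano groups on neighbouring carbons.

Now the height. The forecaster reasoned that a cyano group on each partner should make a poorer electronic match than a plain diene would. It reasoned that the diene, locked cis in its ring, should keep the cost moderate. For the reaction energy, the forecaster expected a strongly exothermic change of two pi bonds into two sigma bonds. It thought that repulsion between the neighbouring cyano groups, and the lost conjugation, would take some of that back.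

I fix the convention: unless something else is named, an energy here is an electronic energy at ωB97M-V/def2-TZVP on geometries from B3LYP-D3(BJ)/def2-SVP in the gas phase, and a barrier is counted from the separated molecules. The saddle point then stands at a 16.3 kcal/mol barrier in electronic energy above the separated molecules at ωB97M-V/def2-TZVP//B3LYP-D3(BJ)/def2-SVP in the gas phase. On the height, the blind forecast of 16.0 kcal/mol for the barrier in electronic energy above the separated molecules at ωB97M-V/def2-TZVP//B3LYP-D3(BJ)/def2-SVP in the gas phase was 0.3 kcal/mol too low, which counts as a hit. The blind forecast of -30.0 kcal/mol for the reaction energy in electronic energy between the separate, relaxed molecules of the two sides at ωB97M-V/def2-TZVP//B3LYP-D3(BJ)/def2-SVP in the gas phase was 3.0 kcal/mol too low.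

Next I walk through the kinds of energy. Zero-point energy is the vibrational energy that a molecule keeps even in its lowest vibrational state. With it I get an 18.2 kcal/mol barrier in electronic energy with zero-point energy above the separated molecules at ωB97M-V/def2-TZVP//B3LYP-D3(BJ)/def2-SVP in the gas phase. The enthalpy comes next, as a 17.3 kcal/mol barrier in enthalpy above the separated molecules at ωB97M-V/def2-TZVP//B3LYP-D3(BJ)/def2-SVP in the gas phase. Then the free energy, which is a 31.0 kcal/mol barrier in free energy (harmonic, 1 atm) above the separated molecules at ωB97M-V/def2-TZVP//B3LYP-D3(BJ)/def2-SVP in the gas phase. Treating the low modes differently, I find a 31.4 kcal/mol barrier in free energy (low modes after Grimme, 1 atm) above the separated molecules at ωB97M-V/def2-TZVP//B3LYP-D3(BJ)/def2-SVP in the gas phase. Changing the standard state, I find a 29.1 kcal/mol barrier in free energy (harmonic, 1 M) above the separated molecules at ωB97M-V/def2-TZVP//B3LYP-D3(BJ)/def2-SVP in the gas phase. With both changes it is a 29.5 kcal/mol barrier in free energy (low modes after Grimme, 1 M) above the separated molecules at ωB97M-V/def2-TZVP//B3LYP-D3(BJ)/def2-SVP in the gas phase.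

Now the same geometries at other levels: keeping the structures of the saddle point and of the minima on both sides as B3LYP-D3(BJ)/def2-SVP gave them, the barrier in electronic energy above the separated molecules in the gas phase is 11.0 kcal/mol at B3LYP-D3(BJ)/def2-SVP, 10.4 kcal/mol at B3LYP-D3(BJ)/6-31G(d), 16.1 kcal/mol at ωB97X-D/6-311+G(d,p), 17.7 kcal/mol at ωB97X-D/def2-TZVP and 16.3 kcal/mol at ωB97M-V/def2-TZVP. Against the geometry's own level, set against B3LYP-D3(BJ)/def2-SVP, ωB97X-D/def2-TZVP//B3LYP-D3(BJ)/def2-SVP raises the barrier, counted from the separated molecules, by 6.7 kcal/mol, both in electronic energy in the gas phase.

The media come at the end. For acetonitrile, going from the gas phase to the SMD (solvation model based on density) continuum model of acetonitrile at B3LYP-D3(BJ)/def2-SVP, in electronic energy, moves the barrier, counted from the separated molecules, by 0.2 kcal/mol, which counts as about the same. For toluene, going from the gas phase to the SMD (solvation model based on density) continuum model of toluene at B3LYP-D3(BJ)/def2-SVP, in electronic energy, moves the barrier, counted from the separated molecules, by 0.9 kcal/mol, which counts as about the same.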